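The fluoro member is `C[C:9]1=[C:4](F)[CH2:8][S:5](=O)(=O)[CH2:7]1>>C[C:9]([C:4](F)=[CH2:8])=[CH2:7].O=[S:5]=O`, and the trimethylsiloxy member is `C[Si](C)(C)O[C:4]1=[C:9](C)[CH2:7][S:5](=O)(=O)[CH2:8]1>>C[Si](C)(C)O[C:4]([C:9](C)=[CH2:7])=[CH2:8].O=[S:5]=O`. The pair shown is made of two reactions of a single class: from left to right as drawn, a cheletropic loss of sulfur dioxide from a 3-sulfolene to a diene each time.

The single change between the two structures stands on C4: the fluoro member carries a fluorine atom there, and the trimethylsiloxy member carries an oxygen atom that links C4 to a silicon atom with three methyl groups. The left-hand side of each reaction is one molecule, a five-membered ring with a sulfur atom that bears two oxygen atoms; the two carbons of the ring's carbon-carbon double bond carry the methyl group and the varied group. The right-hand side of each reaction is two molecules, sulfur dioxide and an open-chain diene. In both members, C8-S5 and C7-S5 break, and the ring is gone. C8-C4 and C9-C7 rise to double bonds, which the left-hand side does not have, and C4-C9 drops to a single bond. On both sides, the varied group sits directly on C4, an atom whose bonds change. C4 is one end of C8-C4 and of C4-C9, and on the left-hand side C8 stands between C4 and S5.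

What is compared throughout is the electronic reaction energy in the gas phase; both reaction energies are defined alike: the difference between the separate, relaxed molecules of the two sides, with the left-hand side subtracted; reaction energies are ranked with their signs, the more negative being the lower, and not ranked at 1.0 kcal/mol or less apart; reactants and products keep the structures optimised at B3LYP-D3(BJ)/def2-SVP, at whichever level their energy is computed. Taken at B3LYP/def2-SVP, the reaction energy is -1.2 kcal/mol in the fluoro member's case and 2.4 kcal/mol in the trimethylsiloxy member's: a difference of 3.6 kcal/mol, and the fluoro member lies lower. For the reaction energy at B3LYP-D3(BJ)/def2-SVP the calculation returns 5.1 kcal/mol for the fluoro member and 9.9 kcal/mol for the trimethylsiloxy member, so that the fluoro member lies 4.8 kcal/mol lower. The difference, the trimethylsiloxy member's reaction energy less the fluoro member's, is what a formal exchange would cost or give: the trimethylsiloxy member's reaction forwards together with the fluoro member's backwards. Putting B3LYP-D3(BJ)/def2-SVP in place of B3LYP/def2-SVP shifts the fluoro member's reaction energy by +6.3 kcal/mol and the trimethylsiloxy member's by +7.5 kcal/mol; the difference reads +3.6 kcal/mol at B3LYP/def2-SVP and +4.8 kcal/mol at B3LYP-D3(BJ)/def2-SVP and so changes by 1.2 kcal/mol. From 293 reactions of this class 397 pairs were formed and counted: signs aside, the median is 7.8 kcal/mol for a reaction energy's shift and 0.3 kcal/mol for a difference's change, and 0.9 kcal/mol bounds the change in eight pairs out of ten; a lower member can be named at B3LYP/def2-SVP in 300 pairs: at B3LYP-D3(BJ)/def2-SVP the same member is lower in 284, the other in none, and the call is too close in 16; this pair was itself counted. Given a further pair from this class, take the difference as it stands at B3LYP/def2-SVP and use that value at B3LYP-D3(BJ)/def2-SVP: eight pairs out of ten stay within 0.9 kcal/mol; the ranking is kept in 284 of 300 ranked pairs; one reaction energy alone shifts by 7.8 kcal/mol in the median, at least double the 0.3 kcal/mol of a difference; agreement between the two settings is counted; the accuracy of either level is a separate matter. This pair's own difference changes by 1.2 kcal/mol between the two settings, outside the rule's 0.9 kcal/mol; the fluoro member stays the lower member, at B3LYP/def2-SVP and at B3LYP-D3(BJ)/def2-SVP.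

How often such an estimate holds was counted on some computed cases of the class; for further cases it may hold less often.

With the geometries unchanged, a better level, ωB97M-V/def2-TZVP, gives reaction energies of +15.1 kcal/mol for the fluoro member and +18.0 kcal/mol for the trimethylsiloxy member.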